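`C[Si](C)(C)[N:2]=[N+:9]=[N-:1].O=[N+]([O-])[CH:8]=[CH2:5]`

Notes to self on a pair of azide plus alkene ring closures. Start from the drawings. The azide is `C[Si](C)(C)N=[N+]=[N-]` in both cases, labelled `C[Si](C)(C)[N:2]=[N+:9]=[N-:1]`: N2 carries the trimethylsilyl group, N9 sits in the middle, N1 is the free end. The alkene has a methylene end, C5, and a substituted carbon, C8. N2-C5 forms and N1-C8 forms, and the product is a five-membered ring. The one change is the group on C8, an atom that itself gains a bond: a nitro group in `C=C[N+](=O)[O-]`, a methoxymethyl group in `C=CCOC`. For the nitro member the whole step reads `C[Si](C)(C)[N:2]=[N+:9]=[N-:1].O=[N+]([O-])[CH:8]=[CH2:5]>>C[Si](C)(C)[N:2]1[N:9]=[N:1][C@H:8]([N+](=O)[O-])[CH2:5]1`.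

What would one say from the structures alone? The forecaster reasoned that the oxygen of the methoxymethyl group is cut off from the double bond by a saturated carbon. It thought that this alkene would behave like a plain alkyl-substituted one and would be a poor partner for the azide. The forecaster argued that a nitro group directly on C8 would pull the vacant orbital of the alkene down and would let N1 interact strongly with C8, mistaking C8 for the electrophilic end, which in this nitroalkene is the far carbon, C5. The forecaster expected the nitro member to have the lower barrier by a clear margin.

Convention for everything below: energies are given in electronic energy at ωB97M-V/def2-TZVP//B3LYP-D3(BJ)/def2-SVP in the gas phase, unless something else is named, and a barrier is counted from the separated molecules. On which member comes out where, the blind forecast that the nitro member would have the lower barrier holds: the barrier in electronic energy above the separated molecules at ωB97M-V/def2-TZVP//B3LYP-D3(BJ)/def2-SVP in the gas phase for the methoxymethyl member, 22.3 kcal/mol, is higher than that for the nitro member, 16.3 kcal/mol. As to the size of the difference, the blind forecast of 6.0 kcal/mol for the gap by which the nitro member would lie below the other, both barriers taken in electronic energy above the separated molecules at ωB97M-V/def2-TZVP//B3LYP-D3(BJ)/def2-SVP in the gas phase, came out exactly right, which counts as a hit. Stated as the calculation has it, the barrier in electronic energy above the separated molecules at ωB97M-V/def2-TZVP//B3LYP-D3(BJ)/def2-SVP in the gas phase of the nitro member lies 6.0 kcal/mol below that of the methoxymethyl member.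

Now the two saddle points, each a ring of five reacting atoms; the transition state is early in both members. The changed group stands on C8. The bond to ask about there is N1-C8, and N1-C8 at the transition state of the nitro member, 2.21 Å, is longer than that bond at the transition state of the methoxymethyl member, 2.12 Å. At the other end of the alkene, N2-C5 at the transition state of the nitro member, 1.97 Å, is shorter than that bond at the transition state of the methoxymethyl member, 2.10 Å. Within each member: N2-C5 at the transition state of the nitro member, 1.97 Å, is shorter than N1-C8, 2.21 Å, while N2-C5 at the transition state of the methoxymethyl member, 2.10 Å, and N1-C8, 2.12 Å, are about the same.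

Charges next; by bond order is meant the Wiberg bond order in the IAO basis, by charge the IAO charge, at B3LYP-D3(BJ)/def2-SVP. On the substituted carbon, the charge on C8 at the transition state of the methoxymethyl member, -0.16 e, and that at the transition state of the nitro member, -0.14 e, are about the same. On its azide partner, the charge on N1 at the transition state of the nitro member, -0.15 e, is more positive than that at the transition state of the methoxymethyl member, -0.20 e. For the other pair of atoms, the charge on C5 at the transition state of the nitro member, -0.22 e, is more positive than that at the transition state of the methoxymethyl member, -0.25 e, and the charge on N2 at the transition state of the nitro member, -0.40 e, is more positive than that at the transition state of the methoxymethyl member, -0.43 e.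

Where the step ends: the reaction energy in electronic energy between the separate, relaxed molecules of the two sides at ωB97M-V/def2-TZVP//B3LYP-D3(BJ)/def2-SVP in the gas phase for the nitro member, -24.1 kcal/mol, is higher than that for the methoxymethyl member, -25.3 kcal/mol.

Which distance at the transition state goes along with the barrier in this pair?

In this pair the lower barrier in electronic energy above the separated molecules at ωB97M-V/def2-TZVP//B3LYP-D3(BJ)/def2-SVP in the gas phase goes with the shorter N2-C5 distance at the transition state.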